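At the reactant end of the path stand two molecules, the alkyne `CC(C)(OC(F)(F)F)[C:4]#[CH:7]` and the boron compound `C[B:5](Cl)[Cl:3]`. In the alkyne, C4 and C7 are joined by a triple bond. C7 carries one hydrogen. C4 carries a carbon that holds two methyl groups and an oxygen, and that oxygen holds a trifluoromethyl group. B5 has three neighbours: a methyl group and two chlorine atoms, one of which is Cl3.

The step as drawn is `CC(C)(OC(F)(F)F)[C:4]#[CH:7].C[B:5](Cl)[Cl:3]>>CC(C)(OC(F)(F)F)/[C:4](=[CH:7]/[Cl:3])[B:5](C)Cl`. The step drawn here, read from left to right, is a haloboration of an alkyne, boron and the halogen adding to one side over four centres. On the right, B5 is bonded to C4 and Cl3 is bonded to C7, while B5 keeps its methyl group and its other chlorine. Two bonds form, C4-B5 and C7-Cl3, and one breaks, B5-Cl3. C4-C7 is drawn triple on the left and double on the right. So Cl3 passes from B5 to C7, and B5 gains C4 as a new neighbour. Four atoms carry the whole change: C4, C7, B5 and Cl3.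

The setting, unless another is named: electronic energy, B3LYP-D3(BJ)/def2-SVP, the gas phase, with a barrier measured from the complex of the two partners. The bond orders are of Wiberg's kind, in the IAO basis. The atoms to look at on the climb are C4 and B5, and then Cl3, still bonded to B5. At 26% of the stretch of the path in which the bonds change, the electronic energy at B3LYP-D3(BJ)/def2-SVP in the gas phase is 18.8 kcal/mol above the complex of the two partners, with C4-B5 at 2.00 Å (bond order 0.35), C7-Cl3 at 2.66 Å (0.04), B5-Cl3 at 1.86 Å (0.95).

How high does the path climb over these four atoms? The calculation arrives at a barrier of 20.7 kcal/mol above the complex of the two partners, in electronic energy at B3LYP-D3(BJ)/def2-SVP in the gas phase. Beside it stands a barrier of 22.3 kcal/mol above the complex of the two partners, in electronic energy at ωB97M-V/def2-TZVP//B3LYP-D3(BJ)/def2-SVP in the gas phase.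

Where on the path does the transition state lie? The transition state comes at 39% of the stretch of the path in which the bonds change. Judged by how far the bond changes have come at the transition state, 38% on average (under 40% early, over 60% late), the transition state is early; the per cent of the stretch says where it lies on the way, which is another measure.

How far has C4-B5 come at the transition state, next to C7-Cl3 and B5-Cl3? C4-B5 is further along than C7-Cl3 at the transition state, and at the transition state, C4-B5 is further along than B5-Cl3.

Do the bonds change together or one after the other? Along the path C7-Cl3 lags behind C4-B5, and along the path C7-Cl3 and B5-Cl3 change together. Along the path the bonds change in one stage. Each bond has its own mark on the stretch: C4-B5 is half changed at 33% of the stretch of the path in which the bonds change, C7-Cl3 is half changed at 51% of that stretch, and B5-Cl3 is half changed at 54% of that stretch.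

The atoms to look at now are C7 and Cl3, joined in the drawing on the right, and B5, bonded to Cl3 in the drawing on the left. At 99% of the stretch of the path in which the bonds change, the electronic energy at B3LYP-D3(BJ)/def2-SVP in the gas phase is 7.5 kcal/mol below the complex of the two partners, with C4-B5 at 1.57 Å (bond order 0.94), C7-Cl3 at 1.78 Å (1.00), B5-Cl3 at 2.66 Å (0.13). The path goes on beyond the point at 99% of that stretch: the energy there is still 5.3 kcal/mol above the minimum at the product end of the path. For the whole step, the calculation gives a reaction energy that comes to -12.8 kcal/mol between the minima at the two ends of the path, in electronic energy at B3LYP-D3(BJ)/def2-SVP in the gas phase.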